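At the reactant end of the path stands `O=[N+]([O-])c1cccc([C:1]2=[CH:2][CH:5]=[CH:9]C[CH2:8]2)c1`, a six-membered carbocycle that carries a nitrophenyl group on C1. Within that ring, as drawn, C1 is doubly bonded to C2, C2 is singly bonded to C5, and C5 is doubly bonded to C9. The remaining two ring positions are saturated: C8, which is attached to C1 and bears H8, and an unlabelled methylene group that links C8 to C9. The product, `O=[N+]([O-])c1cccc([C:1]2=[CH:8]C[CH2:9][CH:5]=[CH:2]2)c1`, contains the same ring and the same aryl group, with the hydrogen and the double bonds placed differently.

Reading the two drawings against each other gives the list of changes. H8-C8 breaks and H8-C9 forms, so the hydrogen passes from one end of the conjugated chain of carbon atoms to the other. The carbon skeleton adjusts with it. C8-C1 rises to a double bond and C2-C5 rises to a double bond, while C1-C2 drops to a single bond and C5-C9 drops to a single bond. The whole transformation is `O=[N+]([O-])c1cccc([C:1]2=[CH:2][CH:5]=[CH:9]C[CH2:8]2)c1>>O=[N+]([O-])c1cccc([C:1]2=[CH:8]C[CH2:9][CH:5]=[CH:2]2)c1`.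

The drawings leave several matters open. How high is the barrier? Where along the path does the transition state lie? Does the hydrogen leave C8 and then bind to C9, or do the two events go together? Two conventions are needed for what comes next: unless something else is named, an energy here is an electronic energy at B3LYP-D3(BJ)/def2-SVP in the gas phase, and a barrier is counted from the minimum at the reactant end of the path, and the bond orders are of Wiberg's kind, in the IAO basis.

The place to look on the reactant side of the climb is the hydrogen and its two carbon partners. In the calculation, at 21% of the stretch of the path in which the bonds change the electronic energy at B3LYP-D3(BJ)/def2-SVP in the gas phase is 28.4 kcal/mol above the minimum at the reactant end of the path, with H8-C9 at 1.82 Å (bond order 0.10), H8-C8 at 1.19 Å (0.79).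

The next thing to look at is the top of the profile, and with it the location of the saddle point. According to the computed path, the transition state lies at 50% of the stretch of the path in which the bonds change. The climb to it comes out as a barrier of 43.6 kcal/mol in electronic energy above the minimum at the reactant end of the path at B3LYP-D3(BJ)/def2-SVP in the gas phase. A single-point evaluation on the same geometries yields a barrier of 44.2 kcal/mol in electronic energy above the minimum at the reactant end of the path at ωB97M-V/def2-TZVP//B3LYP-D3(BJ)/def2-SVP in the gas phase.

Beyond the saddle point the same two distances and bond orders remain the quantities to follow, now on the product side. There, at 93% of the stretch of the path in which the bonds change the electronic energy at B3LYP-D3(BJ)/def2-SVP in the gas phase is 21.3 kcal/mol above the minimum at the reactant end of the path, with H8-C9 at 1.13 Å (bond order 0.86), H8-C8 at 2.00 Å (0.05).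

What remains is the question of sequence in the hydrogen transfer, which is settled by following both bonds over the entire path. On that count, along the path H8-C8 and H8-C9 change together.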